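Student: The same nitrile oxide and the same bromoalkene can close a ring in two orientations; which way does the calculation point, and by how much?

Begin with what the drawings show. The dipole is `Fc1ccc([C:5]#[N+:2][O-:6])cc1`: C5 carries the fluorophenyl ring and is joined to N2, and N2 is joined to O6, which bears the formal negative charge and no substituent. The alkene is `C[C:7](Br)=[CH2:3]`: C7 carries a methyl group and a bromine atom, while C3 is a plain methylene end. The two ends of the dipole are C5 and O6, the two ends of the alkene are C7 and C3, and that gives two ways of pairing them.

In the substituted carbon at carbon path, written `Fc1ccc([C:5]#[N+:2][O-:6])cc1.C[C:7](Br)=[CH2:3]>>C[C@:7]1(Br)[C:5](c2ccc(F)cc2)=[N:2][O:6][CH2:3]1`, C5-C7 forms and O6-C3 forms, giving `C[C@@]1(Br)CON=C1c1ccc(F)cc1`. In the substituted carbon at oxygen path, written `Fc1ccc([C:5]#[N+:2][O-:6])cc1.C[C:7](Br)=[CH2:3]>>C[C@:7]1(Br)[O:6][N:2]=[C:5](c2ccc(F)cc2)[CH2:3]1`, C5-C3 forms and O6-C7 forms, giving `C[C@@]1(Br)CC(c2ccc(F)cc2)=NO1`. Each product is a ring of five atoms with the bromine and the methyl group on one ring carbon. In both paths the reacting atoms form a ring of five atoms at the transition state.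

What would one expect from the structures alone? A forecaster who saw no numbers weighed two effects. The forecaster reasoned that joining C7 to C5 would press the methyl group and the bromine against the aryl group on the dipole carbon. It reasoned that the bare oxygen end could tolerate a fully substituted neighbour, while the methylene end should reach C5 freely. The forecaster thought that the dipole would be electrophilic at carbon and that the alkene would be most nucleophilic at C3, since the methyl group and the bromine lone pairs should push electron density toward that end. The forecaster judged that both effects were moderate and expected that the path placing C7 at oxygen would have the lower barrier by a moderate gap.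

Before any energy, a convention: what follows is electronic energy at ωB97M-V/def2-TZVP on geometries from B3LYP-D3(BJ)/def2-SVP in the gas phase wherever nothing else is named, with each barrier counted from the separated molecules. On the ranking, the blind forecast that the substituted carbon at oxygen path would have the lower barrier holds: the barrier in electronic energy above the separated molecules at ωB97M-V/def2-TZVP//B3LYP-D3(BJ)/def2-SVP in the gas phase on the substituted carbon at oxygen path, 14.9 kcal/mol, is lower than that on the substituted carbon at carbon path, 16.4 kcal/mol. As to its size, the blind forecast of 3.0 kcal/mol for the gap by which the substituted carbon at oxygen path would lie below the other, both barriers taken in electronic energy above the separated molecules at ωB97M-V/def2-TZVP//B3LYP-D3(BJ)/def2-SVP in the gas phase, came out 1.5 kcal/mol too large, which counts as a hit.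

Now walk each path to its saddle point. For the geometry, the optimised structure has lengths of 2.22 Å for C5-C7 and 2.18 Å for O6-C3 at the transition state of the substituted carbon at carbon path. To speak of how far bonds have come we need a definition: bond orders are Wiberg bond orders in the IAO basis, at B3LYP-D3(BJ)/def2-SVP. With that in hand, C5-C7 stands at 30% of its change in bond order at the transition state of the substituted carbon at carbon path, and O6-C3 stands at 30% of its change in bond order.

Turn to the other orientation. Its saddle point shows lengths of 2.19 Å for C5-C3 and 2.40 Å for O6-C7 at the transition state of the substituted carbon at oxygen path. Here C5-C3 stands at 31% of its change in bond order, and O6-C7 stands at 19% of its change in bond order. On where these saddle points lie along the way, the transition state is early in both paths.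

What about the product side? In the calculation, the reaction energy in electronic energy between the separate, relaxed molecules of the two sides at ωB97M-V/def2-TZVP//B3LYP-D3(BJ)/def2-SVP in the gas phase on the substituted carbon at oxygen path, -53.9 kcal/mol, is lower than that on the substituted carbon at carbon path, -47.4 kcal/mol.

Does the order of barriers stay when the energies are taken at the level of the geometries? There, the barrier in electronic energy above the separated molecules at B3LYP-D3(BJ)/def2-SVP in the gas phase on the substituted carbon at oxygen path, 9.9 kcal/mol, is lower than that on the substituted carbon at carbon path, 12.4 kcal/mol.

That brings us back to your question. From the common starting point, the barrier in electronic energy above the separated molecules at ωB97M-V/def2-TZVP//B3LYP-D3(BJ)/def2-SVP in the gas phase of the substituted carbon at oxygen path lies 1.5 kcal/mol below that of the substituted carbon at carbon path. The computed verdict is that the substituted carbon at oxygen path is favoured over the substituted carbon at carbon path, of the paths computed.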